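The forecaster in this case saw the drawn structures and the list of changing bonds, and it knew the level and the medium of the calculation; no number from that calculation was available to it. The step as drawn is `CC(N[C:1](C)=[CH2:8])/[N:2]=[CH:3]\C.[H][H]>>CC1N[C:1](C)([CH3:8])[CH:3](C)[NH:2]1`. Here partner A is `[H][H]`, which bears Ha and Hb, and partner B is `[CH2:8]=[C:1](C)NC(C)/[N:2]=[CH:3]\C`, which bears C1, N2, C3 and C8.

Partner B is an open chain. C1 bears a methyl group and is doubly bonded to the methylene end C8. A nitrogen bearing one hydrogen links C1 to a carbon with a methyl group, that carbon is bonded to N2, and N2 is doubly bonded to C3, which bears a methyl group. Three bonds form, C8-Hb, N2-Ha and C1-C3, and Ha-Hb breaks. C3-N2 and C1-C8 each drop to a single bond. The product holds a five-membered ring of C1, C3, N2, the carbon between the two nitrogens, and the second nitrogen.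

The forecaster reasoned that splitting dihydrogen across a neutral pi system with no metal would be costly. It argued that Ha-Hb would have to stretch substantially before the new bonds paid back. It also reasoned that three bond-forming events would have to be synchronized in a cyclic array. The forecaster thought the two nitrogen atoms would help somewhat, with C8 and N2 as good sites to accept the hydrogens. The forecaster inferred a value for the barrier from these costs and this help. The forecaster reasoned that ring closure would trail the hydrogen transfer, so C1-C3 should be only partly formed. C8-Hb should be at an intermediate distance, and Ha-Hb should be considerably elongated. The forecaster judged that the transition state would sit near the middle of the path.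

Energies are given in electronic energy at M06-2X/def2-TZVP//B3LYP-D3(BJ)/def2-SVP in the gas phase, unless something else is named, and a barrier is counted from the complex of the two partners. The path has a single stage, and the calculation finds a barrier in electronic energy above the complex of the two partners at M06-2X/def2-TZVP//B3LYP-D3(BJ)/def2-SVP in the gas phase that comes to 65.8 kcal/mol. The blind forecast of 40.0 kcal/mol for the barrier in electronic energy above the complex of the two partners at M06-2X/def2-TZVP//B3LYP-D3(BJ)/def2-SVP in the gas phase lies 25.8 kcal/mol under the calculated value. Across the whole path the computed profile has a reaction energy of -42.8 kcal/mol in electronic energy between the minima at the two ends of the path at M06-2X/def2-TZVP//B3LYP-D3(BJ)/def2-SVP in the gas phase.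

Turning to the frontier orbitals, the two partners have the HOMO of partner A at -11.6 eV at B3LYP-D3(BJ)/def2-SVP and the HOMO of partner B at -5.3 eV at B3LYP-D3(BJ)/def2-SVP. Their counterparts are the LUMO of partner A at 1.9 eV at B3LYP-D3(BJ)/def2-SVP and the LUMO of partner B at -0.1 eV at B3LYP-D3(BJ)/def2-SVP. The gap from the HOMO of partner B to the LUMO of partner A at B3LYP-D3(BJ)/def2-SVP, 7.3 eV, is smaller than the gap from the HOMO of partner A to the LUMO of partner B at B3LYP-D3(BJ)/def2-SVP, 11.5 eV.

At the transition state the reacting atoms form a ring of six atoms. The bond that must break runs from Ha-Hb at 0.77 Å at the reactant end of the path to Ha-Hb at 0.98 Å at the transition state. On the nitrogen side, the optimised structure has N2-Ha at 1.02 Å at the product end of the path and N2-Ha at 1.40 Å at the transition state. The bond to the methylene end reaches C8-Hb at 1.10 Å at the product end of the path, and the saddle point has C8-Hb at 1.60 Å at the transition state. The forecast of 1.45 Å for C8-Hb is 0.15 Å shorter than the calculated value. The ring bond has C1-C3 at 1.58 Å at the product end of the path and C1-C3 at 2.49 Å at the transition state. For this ring bond, the forecast of 2.25 Å for C1-C3 is 0.24 Å shorter than the calculated value.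

The next question concerns the progress of each bond. By bond order is meant the Wiberg bond order in the IAO basis, by charge the IAO charge, at B3LYP-D3(BJ)/def2-SVP. Partner A has given up 0.03 e of charge at the transition state, and partner B has taken up 0.03 e of charge at the transition state. The two bonds to hydrogen carry a C8-Hb bond order of 0.36 at the transition state and an N2-Ha bond order of 0.41, and the breaking bond retains an Ha-Hb bond order of 0.46. The two drawn double bonds stand at a C3-N2 bond order of 1.56 and a C1-C8 bond order of 1.47. C8-Hb has covered 37% of the way to its product bond order, and N2-Ha has covered 44% of the way to its product bond order. Ha-Hb has covered 53% of the way to its product bond order. Along the path Ha-Hb and C8-Hb change together, and along the path N2-Ha and C8-Hb change together. The ring closure shows a C1-C3 bond order of 0.23 at the transition state, and C1-C3 has covered 25% of the way to its product bond order. At the transition state, C1-C3 is less advanced than Ha-Hb. The calculation assigns a synchronicity of 0.85 at the transition state. The four forming and breaking bonds have made 40% of their change in bond order on average at the transition state. The blind forecast that the transition state would be central does not hold: the transition state is early.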